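`CC(C)Oc1cn[c:3]([O:7]/[CH:5]=[N:6]/C)nc1`

The ring carbon C3 stands between the two nitrogens of a pyrimidine ring and carries O7, while an isopropoxy group sits on the ring carbon opposite C3. O7 is joined to C5, which bears one hydrogen and is double-bonded to N6, and N6 carries a methyl group. The reaction as drawn is `CC(C)Oc1cn[c:3]([O:7]/[CH:5]=[N:6]/C)nc1>>CC(C)Oc1cn[c:3]([N:6](C)[CH:5]=[O:7])nc1`. The step drawn here, read from left to right, is a Chapman rearrangement. On the right-hand side N6 carries the ring, the methyl group and C5, and C5 is a formyl carbon double-bonded to O7. Read from the drawing, C3-N6 forms, C3-O7 breaks, O7-C5 rises to a double bond and C5-N6 drops to a single bond.

From the structures one would expect N6 to attack C3 and O7 to leave it. The forecaster reasoned that the two ring nitrogens beside C3 should make it a ready acceptor of the incoming nitrogen. It argued that the geometry of this tethered attack would be the main cost of the step. The attack of N6 on C3 was expected to run ahead of the departure of O7. The path should then run in two stages, with a bond-forming phase followed by a bond-breaking one. The transition state should be central on the way from one end to the other.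

What follows is electronic energy at B3LYP-D3(BJ)/def2-SVP in the gas phase, with each barrier counted from the minimum at the reactant end of the path, wherever nothing else is named. Bond orders are Wiberg bond orders in the IAO basis. Where does the transition state lie, and what do C3-N6 and C3-O7 look like there? 34% of the stretch of the path in which the bonds change lies before the transition state. The atoms to watch are C3, N6 and O7: the point at 34% of the stretch of the path in which the bonds change has an electronic energy at B3LYP-D3(BJ)/def2-SVP in the gas phase of 37.7 kcal/mol above the minimum at the reactant end of the path, with 1.81 Å for C3-N6 (bond order 0.49), 1.69 Å for C3-O7 (0.55). Regarding its place on the way, the blind forecast that the transition state would be central holds: the two forming and breaking bonds have made 44% of their change in bond order at the transition state, on average: by that measure (under 40% early, over 60% late) it is central; where it lies on the way, in per cent of the stretch, is another measure. Do C3-N6 and C3-O7 change one after the other or in one movement? The blind forecast that C3-N6 would change before C3-O7 along the path does not hold: along the path C3-N6 and C3-O7 change together. C3-N6 is half changed at 36% of the stretch of the path in which the bonds change, and C3-O7 is half changed at 38% of that stretch. The blind forecast that the path would run in two stages does not hold: the path runs in one stage. What do C3-N6 and C3-O7 look like at the middle of the stretch? The point at 50% of the stretch of the path in which the bonds change has an electronic energy at B3LYP-D3(BJ)/def2-SVP in the gas phase of 28.6 kcal/mol above the minimum at the reactant end of the path, with 1.65 Å for C3-N6 (bond order 0.75), 1.89 Å for C3-O7 (0.27).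

The climb to the saddle point comes out as a 39.2 kcal/mol barrier above the minimum at the reactant end of the path, in electronic energy at ωB97M-V/def2-TZVP//B3LYP-D3(BJ)/def2-SVP in the gas phase and as a 37.7 kcal/mol barrier above the minimum at the reactant end of the path, in electronic energy at B3LYP-D3(BJ)/def2-SVP in the gas phase. The blind forecast of 31.0 kcal/mol for the barrier in electronic energy above the minimum at the reactant end of the path at B3LYP-D3(BJ)/def2-SVP in the gas phase came out 6.7 kcal/mol too low. For C3-N6 and C3-O7 at the close of the stretch, the point at 100% of the stretch of the path in which the bonds change has an electronic energy at B3LYP-D3(BJ)/def2-SVP in the gas phase of 12.1 kcal/mol below the minimum at the reactant end of the path, with 1.42 Å for C3-N6 (bond order 0.95), 2.55 Å for C3-O7 (0.01). The point at 100% of that stretch is not the path's end: its energy stands 7.4 kcal/mol above the minimum at the product end of the path. The calculation gives a reaction energy of -19.5 kcal/mol between the minima at the two ends of the path, in electronic energy at B3LYP-D3(BJ)/def2-SVP in the gas phase.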